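The methyl member: `C/[CH:8]=[CH:5]/[CH:1]=[CH2:4].C1CC1[CH:3]=[O:6]>>C[C@@H:8]1[CH:5]=[CH:1][CH2:4][O:6][C@@H:3]1C1CC1`

The hydrogen member: `[CH2:8]=[CH:5][CH:1]=[CH2:4].C1CC1[CH:3]=[O:6]>>C1CC1[C@@H:3]1[CH2:8][CH:5]=[CH:1][CH2:4][O:6]1`

The two reactions drawn here belong to one class: read from left to right, each is a hetero-Diels-Alder reaction of a diene with a heterodienophile.

What stays the same in the methyl member and the hydrogen member is the heterodienophile, cyclopropanecarbaldehyde, whose aldehyde carbon C3 carries a cyclopropyl ring and is double-bonded to O6. The four carbons of the diene are also common to both: C8, C5, C1 and C4, with double bonds C8-C5 and C1-C4 joined by the single bond C5-C1. In both reactions, two bonds form: C8-C3 joins one end of the diene to the aldehyde carbon, and C4-O6 joins the opposite end to the oxygen. No pair of bonded atoms comes apart, and the cyclopropyl ring is untouched. C3-O6, C8-C5 and C1-C4 each drop to a single bond, and C5-C1 rises to a double bond. The one group that is changed stands on C8, an atom of the new bond C8-C3. In the methyl member, C8 bears a methyl group; in the hydrogen member, the diene is butadiene and C8 is a methylene end. Each product is a ring of six atoms, O6, C3, C8, C5, C1 and C4, with its double bond between C5 and C1 and the cyclopropyl group on C3. The methyl member's product has two adjacent stereocentres, C3 and C8; the hydrogen member's has one, C3.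

Every barrier below is an electronic energy in the gas phase; which barrier is the lower is said only for gaps over 1.0 kcal/mol; for either member a barrier is the height above the separated molecules; no structure is optimised anew for either level: the geometries are those of B3LYP-D3(BJ)/def2-SVP.

The methyl member comes to a barrier of 23.2 kcal/mol at B3LYP-D3(BJ)/def2-SVP, the hydrogen member to one of 24.4 kcal/mol; the gap is 1.2 kcal/mol, and the lower barrier is the methyl member's.

At ωB97M-V/def2-TZVP, the methyl member has a barrier of 28.3 kcal/mol and the hydrogen member one of 29.0 kcal/mol, a gap of 0.7 kcal/mol: too close to call.

With the change of level the methyl member's barrier moves by +5.1 kcal/mol and the hydrogen member's by +4.6 kcal/mol; the gap between the two, counted as the hydrogen member's barrier less the methyl member's, changes from +1.2 kcal/mol to +0.7 kcal/mol, by 0.5 kcal/mol.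

Over 509 counted pairs, made of 516 reactions of this class, by size, the median move is 5.1 kcal/mol for a barrier and 0.5 kcal/mol for a gap, and eight gaps of ten move by 0.9 kcal/mol or less; the order that is called at B3LYP-D3(BJ)/def2-SVP, in 357 pairs, stands at ωB97M-V/def2-TZVP in 331, is turned round in 1 and is too close to call in 25; the count takes in this pair too.

If a further pair of this class is in question, the gap at ωB97M-V/def2-TZVP is estimated as the gap at B3LYP-D3(BJ)/def2-SVP, plus or minus 0.9 kcal/mol in eight cases of ten; a single barrier is another matter: its median move, 5.1 kcal/mol, is at least twice the gap's, 0.5 kcal/mol; these numbers leave aside how near either level comes to the truth.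

This pair's own move of the gap, 0.5 kcal/mol, lies within the 0.9 kcal/mol that covers eight cases of ten; and the order that is called at B3LYP-D3(BJ)/def2-SVP cannot be called at ωB97M-V/def2-TZVP.

How often such an estimate holds was counted on some computed cases of the class; for further cases it may hold less often.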